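`Fc1ccc([C@@H:5]([CH:9]=[CH2:3])[O:4][C:7]#[N:8])cc1`

Two bonds carry this rearrangement: N8-C3 forms and O4-C5 breaks. The starting material is `Fc1ccc([C@@H:5]([CH:9]=[CH2:3])[O:4][C:7]#[N:8])cc1`, with the cyanate oxygen O4 on the carbon C5 that also bears the fluorophenyl ring and the vinyl group. The product is `Fc1ccc(/[CH:5]=[CH:9]\[CH2:3][N:8]=[C:7]=[O:4])cc1`, an isocyanate whose nitrogen N8 now sits on the former vinyl end C3. Around these two events the drawn bonds shuffle. C5-C9 rises to a double bond. C9-C3 drops to a single bond. O4-C7 rises to a double bond, and C7-N8 drops from a triple to a double bond. At the saddle point the reacting atoms form a ring of six atoms, running through C3, C9, C5, O4, C7 and N8.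

How high is the climb to that ring? And which of the several numbers that go by that name is meant? For what comes next, energies are given in electronic energy at ωB97M-V/def2-TZVP//B3LYP-D3(BJ)/def2-SVP in the gas phase, unless something else is named, and a barrier is counted from the reactant at its lowest located minimum.

On that footing the saddle point stands at a barrier of 18.5 kcal/mol in electronic energy above the reactant at its lowest located minimum at ωB97M-V/def2-TZVP//B3LYP-D3(BJ)/def2-SVP in the gas phase. What becomes of this number as one kind of energy gives way to the next? Zero-point energy comes in at once: going from electronic energy to electronic energy with zero-point energy at B3LYP-D3(BJ)/def2-SVP in the gas phase moves the barrier, counted from the reactant at its lowest located minimum, by 0.8 kcal/mol, which counts as about the same. With it included the calculation has a barrier of 17.7 kcal/mol in electronic energy with zero-point energy above the reactant at its lowest located minimum at ωB97M-V/def2-TZVP//B3LYP-D3(BJ)/def2-SVP in the gas phase.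

The enthalpy of activation is the heat content of the saddle point minus that of the reactant, thermal terms included. For this step, going from electronic energy to enthalpy at B3LYP-D3(BJ)/def2-SVP in the gas phase lowers the barrier, counted from the reactant at its lowest located minimum, by 1.2 kcal/mol. The resulting value is a barrier of 17.3 kcal/mol in enthalpy above the reactant at its lowest located minimum at ωB97M-V/def2-TZVP//B3LYP-D3(BJ)/def2-SVP in the gas phase.

Next is the free energy, with every vibration treated as harmonic, which comes out as a barrier of 18.7 kcal/mol in free energy (harmonic, 1 atm) above the reactant at its lowest located minimum at ωB97M-V/def2-TZVP//B3LYP-D3(BJ)/def2-SVP in the gas phase. Changing the standard state leaves a barrier of 18.7 kcal/mol in free energy (harmonic, 1 M) above the reactant at its lowest located minimum at ωB97M-V/def2-TZVP//B3LYP-D3(BJ)/def2-SVP in the gas phase.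

What do other levels make of the same geometries? Side by side, keeping the structures of the saddle point and of the minima on both sides as B3LYP-D3(BJ)/def2-SVP gave them, the barrier in electronic energy above the reactant at its lowest located minimum in the gas phase is 12.5 kcal/mol at B3LYP-D3(BJ)/def2-SVP, 12.6 kcal/mol at B3LYP/6-31G(d), 14.3 kcal/mol at PBE0-D3(BJ)/def2-TZVP and 18.5 kcal/mol at ωB97M-V/def2-TZVP. Taken against the geometry's own level, going from B3LYP-D3(BJ)/def2-SVP to B3LYP/6-31G(d)//B3LYP-D3(BJ)/def2-SVP, in electronic energy in the gas phase, moves the barrier, counted from the reactant at its lowest located minimum, by 0.2 kcal/mol, which counts as about the same. For the next functional, going from B3LYP-D3(BJ)/def2-SVP to PBE0-D3(BJ)/def2-TZVP//B3LYP-D3(BJ)/def2-SVP, in electronic energy in the gas phase, raises the barrier, counted from the reactant at its lowest located minimum, by 1.8 kcal/mol.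

That leaves the soft vibrations, which can be handled in a second way, and the computed result is then a barrier of 18.3 kcal/mol in free energy (low modes after Grimme, 1 M) above the reactant at its lowest located minimum at ωB97M-V/def2-TZVP//B3LYP-D3(BJ)/def2-SVP in the gas phase.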